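Note to self, groups at the reacting atoms in `CC(=O)[CH:5]=[N+:3]=[N-:6].CS(=O)(=O)[C:2](C)=[CH2:9]>>CC(=O)[C@H:5]1[N:3]=[N:6][CH2:9][C@@:2]1(C)S(C)(=O)=O`: an acetyl group and one hydrogen sit on C5, a methyl group and a methylsulfonyl group on C2, two hydrogens on C9, and N6 is a terminal nitrogen with no group on it.

The step drawn here, read from left to right, is a 1,3-dipolar cycloaddition of a diazo compound to an alkene.

The molecule with the acetyl group is the diazo compound: C5 is double-bonded to N3, and N3 is double-bonded to N6, with a formal plus charge on N3 and a formal minus charge on N6. The other molecule is the alkene, with its double bond between C2 and the methylene end C9, and the sulfur of the methylsulfonyl group attached directly to C2. On the right stands one neutral molecule, a five-membered ring of C5, N3, N6, C9 and C2, with no formal charges. C5-C2 and N6-C9 are the two new bonds. C5-N3 drops to a single bond. C2-C9 drops to a single bond. No bond is gone outright. The one double bond of the ring lies between N3 and N6. C5 and C2 are stereocentres in the product as drawn.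

The geometries come from B3LYP-D3(BJ)/def2-SVP and stay the same at both levels; all energies are electronic energies in the gas phase; a reaction energy is the difference between the separate, relaxed molecules of the two sides.

The reaction energy of this step is -27.6 kcal/mol at M06-2X/def2-TZVP, -32.1 kcal/mol at ωB97M-V/def2-TZVP; the shift is -4.5 kcal/mol.

For this class (719 counted steps), the median shift is -4.3 kcal/mol and eight of ten fall between -4.9 kcal/mol and -3.6 kcal/mol; this step, one of those counted, lies inside that span.

On a further step of the class, the reaction energy at ωB97M-V/def2-TZVP is estimated as the one at M06-2X/def2-TZVP less 4.3 kcal/mol, allowing 0.7 kcal/mol, that span's farthest reach from its median; it is the shift's spread that the margin measures: how near either level comes to the true value is another matter.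

Worked on this step, -27.6 kcal/mol less 4.3 kcal/mol makes -31.9 kcal/mol, where ωB97M-V/def2-TZVP gives -32.1 kcal/mol, 0.2 kcal/mol away, inside the margin.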